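I read the groups off the drawn reaction first: `COC(=O)[c:2]1[n:4][cH:8][cH:6][n:7][n:10]1.CC[C:3](C)=[CH2:9]>>CC[C@:3]1(C)[C@H:6]2[CH:8]=[N:4][C@:2](C(=O)OC)([N:10]=[N:7]2)[CH2:9]1`. The azine ring has six atoms. C2 carries the ester group and stands between N4 and N10. C6 and C8 each carry one hydrogen. N7 and N10 are neighbours. In the alkene, C3 carries a methyl and an ethyl group, and C9 is a bare methylene end.

Now the changes. C2-C9 forms. C6-C3 forms. C9-C3 drops to a single bond. C2-N10, C2-N4, N7-C6 and C8-C6 each drop to a single bond. N10-N7 rises to a double bond, and so does N4-C8. In the product, N7 and N10 form a two-atom bridge between C6 and C2.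

The step drawn here, read from left to right, is a Diels-Alder reaction of an azine with an alkene.

How high should the climb be? The forecaster reasoned that the alkene had no heteroatom donor and was only weakly nucleophilic. The forecaster expected C6-C3 to be hard to build against two alkyl groups at a new quaternary centre. The forecaster argued that the ester-activated ring should still bring the barrier below that of an unactivated ring.

And the overall energy? The forecaster reasoned that two new sigma bonds should outweigh the lost alkene pi bond and part of the ring pi system. It thought the lost ring delocalization and the new quaternary carbon should hold the release of energy down.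

Now the energies. Unless something else is named, an energy here is an electronic energy at ωB97M-V/def2-TZVP on geometries from B3LYP-D3(BJ)/def2-SVP in the gas phase, and a barrier is counted from the separated molecules. For this saddle point the calculation arrives at a barrier of 17.7 kcal/mol in electronic energy above the separated molecules at ωB97M-V/def2-TZVP//B3LYP-D3(BJ)/def2-SVP in the gas phase.

The blind forecast of 25.0 kcal/mol for the barrier in electronic energy above the separated molecules at ωB97M-V/def2-TZVP//B3LYP-D3(BJ)/def2-SVP in the gas phase came out 7.3 kcal/mol too high.

I keep the same structures and change the method. With the saddle point and the minima on both sides kept as optimised at B3LYP-D3(BJ)/def2-SVP, the barrier in electronic energy above the separated molecules in the gas phase comes to 13.9 kcal/mol at B3LYP-D3(BJ)/def2-SVP, 25.3 kcal/mol at B3LYP/6-31G(d), 18.3 kcal/mol at B3LYP-D3(BJ)/def2-TZVP, 17.9 kcal/mol at M06-2X/def2-TZVP and 17.7 kcal/mol at ωB97M-V/def2-TZVP.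

I take the shifts one at a time. Set against B3LYP-D3(BJ)/def2-SVP, B3LYP/6-31G(d)//B3LYP-D3(BJ)/def2-SVP raises the barrier, counted from the separated molecules, by 11.3 kcal/mol, both in electronic energy in the gas phase. Next, set against B3LYP-D3(BJ)/def2-SVP, B3LYP-D3(BJ)/def2-TZVP//B3LYP-D3(BJ)/def2-SVP raises the barrier, counted from the separated molecules, by 4.4 kcal/mol, both in electronic energy in the gas phase. Then set against B3LYP-D3(BJ)/def2-SVP, M06-2X/def2-TZVP//B3LYP-D3(BJ)/def2-SVP raises the barrier, counted from the separated molecules, by 4.0 kcal/mol, both in electronic energy in the gas phase.

Now I add solvent. Going from the gas phase to a conductor-like polarizable continuum model of acetonitrile at B3LYP-D3(BJ)/def2-SVP, in electronic energy, moves the barrier, counted from the separated molecules, by 0.3 kcal/mol, which counts as about the same, and going from the gas phase to the SMD (solvation model based on density) continuum model of acetonitrile at B3LYP-D3(BJ)/def2-SVP, in electronic energy, moves the barrier, counted from the separated molecules, by 0.9 kcal/mol, which counts as about the same. I switch to the other solvent. Going from the gas phase to a conductor-like polarizable continuum model of toluene at B3LYP-D3(BJ)/def2-SVP, in electronic energy, moves the barrier, counted from the separated molecules, by 0.1 kcal/mol, which counts as about the same, and going from the gas phase to the SMD (solvation model based on density) continuum model of toluene at B3LYP-D3(BJ)/def2-SVP, in electronic energy, raises the barrier, counted from the separated molecules, by 1.9 kcal/mol.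

Now where the step leads. The path gives a -6.3 kcal/mol reaction energy in electronic energy between the minima at the two ends of the path at B3LYP-D3(BJ)/def2-SVP in the gas phase. The same path gives a -12.9 kcal/mol reaction energy in electronic energy between the minima at the two ends of the path at ωB97M-V/def2-TZVP//B3LYP-D3(BJ)/def2-SVP in the gas phase. The step also has a -21.3 kcal/mol reaction energy in electronic energy between the separate, relaxed molecules of the two sides at ωB97M-V/def2-TZVP//B3LYP-D3(BJ)/def2-SVP in the gas phase.

The blind forecast of -14.0 kcal/mol for the reaction energy in electronic energy between the separate, relaxed molecules of the two sides at ωB97M-V/def2-TZVP//B3LYP-D3(BJ)/def2-SVP in the gas phase came out 7.3 kcal/mol too high.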